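Partner A is `[CH:2]#[N+:5][NH-:1]`, which bears N1, C2 and N5, and partner B is `[CH2:6]=[CH:8]C(=O)NC`, which bears C6 and C8. Where do their frontier orbitals lie? On one side the calculation places the HOMO of partner A at -6.5 eV at B3LYP-D3(BJ)/def2-SVP and the LUMO of partner A at -0.7 eV at B3LYP-D3(BJ)/def2-SVP. On the other side stand the HOMO of partner B at -6.9 eV at B3LYP-D3(BJ)/def2-SVP and the LUMO of partner B at -1.0 eV at B3LYP-D3(BJ)/def2-SVP.

Which pairing of filled and empty orbital lies closer in energy? Across the two molecules, the gap from the HOMO of partner B to the LUMO of partner A at B3LYP-D3(BJ)/def2-SVP, 6.2 eV, is larger than the gap from the HOMO of partner A to the LUMO of partner B at B3LYP-D3(BJ)/def2-SVP, 5.5 eV.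

What has to happen to the bonds? Partner A is a chain of three heavy atoms, C2, N5 and N1, drawn with a positive formal charge on N5 and a negative one on N1. Partner B is an alkene whose C8 carries the methylamide group, while C6 is a plain methylene end. In the product C2-C8 forms and N1-C6 forms, so a ring closes out of the three atoms of the chain and the two alkene carbons. The triple bond C2-N5 drops to a double bond, and C8-C6 drops to a single bond.

How close have the ends come at the saddle point? There the reacting atoms form a ring of five atoms, with the amide carbonyl group s-cis to the C8-C6 double bond, and the optimised structure has lengths of 2.39 Å for C2-C8 and 2.28 Å for N1-C6 at the transition state. At the end of the path stand C2-C8 measuring 1.52 Å at the product end of the path and N1-C6 measuring 1.47 Å.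

How far has each new bond come, and does one outrun the other? A word on terms: by bond order is meant the Wiberg bond order in the IAO basis, by charge the IAO charge, at B3LYP-D3(BJ)/def2-SVP. By that count, the bond order of C2-C8 at the transition state, 0.23, and that of N1-C6, 0.28, are about the same. Followed from one end to the other, along the path N1-C6 and C2-C8 change together, and the path runs in one stage. The old multiple bonds still keep a C2-N5 bond order of 2.16 at the transition state and a C8-C6 bond order of 1.63.

Where between the two ends does this point lie? In the calculation, the two forming bonds have made 26% of their change in bond order on average, and this is an early transition state.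

Which way have electrons moved by then? The fragment charges show that partner A has given up 0.07 e of charge at the transition state.

What does it cost to bend each molecule into shape? For the energies, what follows is electronic energy at ωB97M-V/def2-TZVP on geometries from B3LYP-D3(BJ)/def2-SVP in the gas phase wherever nothing else is named, with each barrier counted from the separated molecules. Between the two molecules, the electronic distortion energy of partner A at B3LYP-D3(BJ)/def2-SVP in the gas phase, 11.0 kcal/mol, is larger than that of partner B, 3.3 kcal/mol. Against these costs stands an electronic interaction energy of -12.8 kcal/mol between the two distorted partners at the transition state at B3LYP-D3(BJ)/def2-SVP in the gas phase.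

How high is the climb, then? The computed result is a barrier of 4.6 kcal/mol in electronic energy above the separated molecules at ωB97M-V/def2-TZVP//B3LYP-D3(BJ)/def2-SVP in the gas phase.

And where does the step end? Ring closure comes with a -68.4 kcal/mol reaction energy in electronic energy between the separate, relaxed molecules of the two sides at ωB97M-V/def2-TZVP//B3LYP-D3(BJ)/def2-SVP in the gas phase.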